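In `N#Cc1cccc([C:4]#[N+:5][O-:7])c1`, C4 carries an aryl ring with a cyano group meta to it. C4 is triple-bonded to N5, which holds the formal positive charge, and O7 at the end of the chain holds the formal negative charge. In `C[C:3]#[C:8]C=O`, C3 carries a methyl group and C8 carries an aldehyde group, with a triple bond between the two carbons. So each reacting carbon of the second partner has its own substituent, and the aryl ring sits directly on C4.

The reaction as drawn: `N#Cc1cccc([C:4]#[N+:5][O-:7])c1.C[C:3]#[C:8]C=O>>C[c:3]1[c:4](-c2cccc(C#N)c2)[n:5][o:7][c:8]1C=O`.

As drawn, from left to right, this step is a 1,3-dipolar cycloaddition of a nitrile oxide to an alkyne.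

Two bonds form: C4-C3 and O7-C8. The ring in the drawn product has five atoms.

The forecaster reasoned that the aldehyde group should pull electron density off the triple bond and lower its empty pi orbital. It reasoned that O7 should be the more nucleophilic end of the dipole, and it mistook C8 for the electrophilic carbon, which in this alkyne is C3, beta to the aldehyde group. On that mistaken premise, the pairing of O7 with C8 was expected to keep the barrier low. The forecaster expected a strongly downhill reaction because two pi bonds should become two sigma bonds and an aromatic ring should appear.

Now for the climb itself, and first the convention for these notes: what follows is electronic energy at ωB97M-V/def2-TZVP on geometries from B3LYP-D3(BJ)/def2-SVP in the gas phase, with each barrier counted from the separated molecules, wherever nothing else is named. On that footing the calculation finds a 15.1 kcal/mol barrier in electronic energy above the separated molecules at ωB97M-V/def2-TZVP//B3LYP-D3(BJ)/def2-SVP in the gas phase. As to the height of that climb, the blind forecast of 11.0 kcal/mol for the barrier in electronic energy above the separated molecules at ωB97M-V/def2-TZVP//B3LYP-D3(BJ)/def2-SVP in the gas phase turned out 4.1 kcal/mol too low.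

Next, the same saddle point in other kinds of energy. Zero-point energy comes first, giving a 15.9 kcal/mol barrier in electronic energy with zero-point energy above the separated molecules at ωB97M-V/def2-TZVP//B3LYP-D3(BJ)/def2-SVP in the gas phase. Enthalpy comes next, with a 15.4 kcal/mol barrier in enthalpy above the separated molecules at ωB97M-V/def2-TZVP//B3LYP-D3(BJ)/def2-SVP in the gas phase. The step to free energy, with harmonic modes, yields a 28.4 kcal/mol barrier in free energy (harmonic, 1 atm) above the separated molecules at ωB97M-V/def2-TZVP//B3LYP-D3(BJ)/def2-SVP in the gas phase. Treating the low modes after Grimme yields a 29.3 kcal/mol barrier in free energy (low modes after Grimme, 1 atm) above the separated molecules at ωB97M-V/def2-TZVP//B3LYP-D3(BJ)/def2-SVP in the gas phase.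

A standard state is the reference concentration of each species that a free energy assumes, and for dissolved species the convention is the molar one. Harmonic modes on that molar state give a 26.5 kcal/mol barrier in free energy (harmonic, 1 M) above the separated molecules at ωB97M-V/def2-TZVP//B3LYP-D3(BJ)/def2-SVP in the gas phase. The Grimme treatment on the same state gives a 27.4 kcal/mol barrier in free energy (low modes after Grimme, 1 M) above the separated molecules at ωB97M-V/def2-TZVP//B3LYP-D3(BJ)/def2-SVP in the gas phase.

All of that counts from the separated molecules. The two partners also form a complex at the reactant end of the path, and from that minimum the calculation has a 21.9 kcal/mol barrier in electronic energy above the complex of the two partners at ωB97M-V/def2-TZVP//B3LYP-D3(BJ)/def2-SVP in the gas phase. The molar free energy from the same complex comes to a 25.1 kcal/mol barrier in free energy (harmonic, 1 M) above the complex of the two partners at ωB97M-V/def2-TZVP//B3LYP-D3(BJ)/def2-SVP in the gas phase.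

Last, where the step leads. The path ends on a reaction energy of -77.8 kcal/mol in electronic energy between the minima at the two ends of the path at ωB97M-V/def2-TZVP//B3LYP-D3(BJ)/def2-SVP in the gas phase. The geometry level has a reaction energy of -72.4 kcal/mol in electronic energy between the minima at the two ends of the path at B3LYP-D3(BJ)/def2-SVP in the gas phase. The two sides, taken apart, show a reaction energy of -84.6 kcal/mol in electronic energy between the separate, relaxed molecules of the two sides at ωB97M-V/def2-TZVP//B3LYP-D3(BJ)/def2-SVP in the gas phase. The blind forecast of -66.0 kcal/mol for the reaction energy in electronic energy between the separate, relaxed molecules of the two sides at ωB97M-V/def2-TZVP//B3LYP-D3(BJ)/def2-SVP in the gas phase turned out 18.6 kcal/mol too high.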